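`COC(=O)c1ccc([C:6]2=[CH:7][C:10](=[O:8])[C:5](=[O:2])[N:9]2C)cc1`

On the five-membered ring of the reactant, N9 carries a methyl group, and C6 carries a benzene ring with the methyl ester group at its para position. C7 bears the ring's one hydrogen, and the neighbouring ring atoms C10 and C5 are carbonyl carbons, with O8 on C10 and O2 on C5. The reaction as drawn is `COC(=O)c1ccc([C:6]2=[CH:7][C:10](=[O:8])[C:5](=[O:2])[N:9]2C)cc1>>COC(=O)c1ccc(/[C:6]([CH:7]=[C:10]=[O:8])=[N:9]\C)cc1.[C-:5]#[O+:2]`. As drawn, from left to right, this step is a loss of carbon monoxide from a pyrrole-2,3-dione to an imidoylketene. Going round the ring, the atoms run N9, C5, C10, C7, C6 and back to N9. C5 and N9 make up an amide linkage, and C10 is a ketone carbon standing between C5 and C7. The ring's carbon-carbon double bond is C7-C6 as drawn. The two bonds that break are N9-C5 and C5-C10, the two ring bonds at C5. No bond forms between atoms that are unbonded in the reactant. C5 and O2 part from the rest of the molecule as carbon monoxide, `[C-:5]#[O+:2]`, in which C5-O2 is drawn as a triple bond, with a formal negative charge on C5 and a formal positive charge on O2. The other product, `C/[N:9]=[C:6](/[CH:7]=[C:10]=[O:8])c1ccc(C(=O)OC)cc1`, is an open chain. In it, N9-C6 rises to a double bond, C10-C7 rises to a double bond, and C7-C6 drops to a single bond. C10-O8 is drawn as a double bond on both sides of the arrow, and C10 now bears C7 and O8 as the ketene end of the chain. N9 bears C6 and the methyl group as the imine nitrogen. C6 keeps the benzene ring, and C7 keeps its hydrogen. The geometries come from B3LYP-D3(BJ)/def2-SVP; the barriers, electronic energies in the gas phase, count from the reactant at its lowest located minimum. 43.2 kcal/mol at M06-2X/def2-TZVP, 43.2 kcal/mol at ωB97M-V/def2-TZVP: this step's barrier moves by 0.0 kcal/mol between the two. That move has a median of +0.1 kcal/mol in its class (84 steps computed alike) and runs from -0.3 kcal/mol to +0.5 kcal/mol in eight of ten: this step lies inside that span. The class's median move, +0.1 kcal/mol, is small: what counts on a next step of this class computed alike is the allowance: the barrier at M06-2X/def2-TZVP with the median added came within 0.4 kcal/mol of the barrier at ωB97M-V/def2-TZVP in eight of ten or more of these steps. On this step itself 43.2 kcal/mol with the median added gives 43.3 kcal/mol, 0.1 kcal/mol from the 43.2 kcal/mol at ωB97M-V/def2-TZVP: within that allowance.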